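`C[C@H]1[C@@H](CO)[C@@H:6]2[N:4]=[N:1][C@H:5]1[CH:9]=[N:3]2`

A: A methyl group sits on the ring carbon next to C5 and a hydroxymethyl group on the one next to C6, in this step: `C[C@H]1[C@@H](CO)[C@@H:6]2[N:4]=[N:1][C@H:5]1[CH:9]=[N:3]2>>C[C@H]1[C@@H](CO)[CH:6]=[N:3][CH:9]=[CH:5]1.[N:1]#[N:4]`.

B: What else is bonded to those two carbons?

A: N1 sits on C5 and N4 on C6, with a double bond between N1 and N4. C5 also carries C9, C6 carries N3, and C9 and N3 share a double bond.

B: Which bonds change in the drawing?

A: C5-N1 and N4-C6 break. C5-C9 and C6-N3 rise to double bonds, N1-N4 rises to a triple bond, and N3-C9 drops to a single bond. The step drawn here, read from left to right, is a retro-Diels-Alder loss of dinitrogen from the bridged adduct of an azine and an alkene or allene.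

B: What would one expect from these structures alone?

A: The forecaster reasoned that the bicyclic frame should gain stability on releasing dinitrogen. It reasoned that the ring should relax toward a conjugated system, which should keep the barrier below that of saturated azo compounds. Two sigma bonds lengthening at once should still cost energy. It expected a downhill reaction, since dinitrogen and conjugation should outweigh the two lost carbon-nitrogen single bonds.

B: How high is the climb?

A: Unless something else is named, an energy here is an electronic energy at ωB97M-V/def2-TZVP on geometries from B3LYP-D3(BJ)/def2-SVP in the gas phase and a barrier is counted from the reactant at its lowest located minimum. The calculation gives a barrier of 11.6 kcal/mol in electronic energy above the reactant at its lowest located minimum at ωB97M-V/def2-TZVP//B3LYP-D3(BJ)/def2-SVP in the gas phase. The blind forecast of 27.0 kcal/mol for the barrier in electronic energy above the reactant at its lowest located minimum at ωB97M-V/def2-TZVP//B3LYP-D3(BJ)/def2-SVP in the gas phase lies 15.4 kcal/mol over the calculated value.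

B: Is there a second starting point for the count?

A: There is, and the second count shows a barrier of 11.5 kcal/mol in electronic energy above the minimum at the reactant end of the path at ωB97M-V/def2-TZVP//B3LYP-D3(BJ)/def2-SVP in the gas phase.

B: What do other levels give on the same geometries?

A: The barrier in electronic energy above the reactant at its lowest located minimum in the gas phase, always with the saddle point and the minima on both sides as optimised at B3LYP-D3(BJ)/def2-SVP, comes to 8.7 kcal/mol at B3LYP-D3(BJ)/def2-SVP, 10.0 kcal/mol at M06-2X/def2-TZVP, 12.3 kcal/mol at ωB97X-D/6-311+G(d,p), 12.1 kcal/mol at ωB97X-D/def2-TZVP and 11.6 kcal/mol at ωB97M-V/def2-TZVP.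

B: And the shifts, one at a time?

A: Take the first: set against B3LYP-D3(BJ)/def2-SVP, M06-2X/def2-TZVP//B3LYP-D3(BJ)/def2-SVP raises the barrier, counted from the reactant at its lowest located minimum, by 1.3 kcal/mol; both barriers are in electronic energy in the gas phase. Next, set against B3LYP-D3(BJ)/def2-SVP, ωB97X-D/def2-TZVP//B3LYP-D3(BJ)/def2-SVP raises the barrier, counted from the reactant at its lowest located minimum, by 3.4 kcal/mol; both barriers are in electronic energy in the gas phase. Then, set against B3LYP-D3(BJ)/def2-SVP, ωB97X-D/6-311+G(d,p)//B3LYP-D3(BJ)/def2-SVP raises the barrier, counted from the reactant at its lowest located minimum, by 3.6 kcal/mol; both barriers are in electronic energy in the gas phase.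

B: What about a continuum around the molecule?

A: There are four settings. The barrier, counted from the reactant at its lowest located minimum, moves by 1.0 kcal/mol on the way from the gas phase into a conductor-like polarizable continuum model of toluene, at B3LYP-D3(BJ)/def2-SVP, in electronic energy: the two values count as about the same. Beside it, the barrier, counted from the reactant at its lowest located minimum, rises by 1.3 kcal/mol on the way from the gas phase into the SMD (solvation model based on density) continuum model of toluene, at B3LYP-D3(BJ)/def2-SVP, in electronic energy. Next, the barrier, counted from the reactant at its lowest located minimum, rises by 1.8 kcal/mol on the way from the gas phase into a conductor-like polarizable continuum model of acetonitrile, at B3LYP-D3(BJ)/def2-SVP, in electronic energy. Then, the barrier, counted from the reactant at its lowest located minimum, rises by 2.4 kcal/mol on the way from the gas phase into the SMD (solvation model based on density) continuum model of acetonitrile, at B3LYP-D3(BJ)/def2-SVP, in electronic energy.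

B: Where does the step lead?

A: The step has a reaction energy that comes to -29.5 kcal/mol in electronic energy between the minima at the two ends of the path at B3LYP-D3(BJ)/def2-SVP in the gas phase. It also has a reaction energy that comes to -33.7 kcal/mol in electronic energy between the minima at the two ends of the path at ωB97M-V/def2-TZVP//B3LYP-D3(BJ)/def2-SVP in the gas phase. The calculation adds a reaction energy that comes to -32.5 kcal/mol in electronic energy between the separate, relaxed molecules of the two sides at ωB97M-V/def2-TZVP//B3LYP-D3(BJ)/def2-SVP in the gas phase. The blind forecast of -48.0 kcal/mol for the reaction energy in electronic energy between the separate, relaxed molecules of the two sides at ωB97M-V/def2-TZVP//B3LYP-D3(BJ)/def2-SVP in the gas phase lies 15.5 kcal/mol under the calculated value.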